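`N#C[C:5]1=[CH:8][CH:3]=[CH:1]C1.C[CH:9]=[O:4]`

What happens to the barrier and to the transition state of the cycloaddition of the diene `N#CC1=CC=CC1` to an aldehyde when the methyl group on C9, in `CC=O`, is exchanged for the trifluoromethyl group, in `O=CC(F)(F)F`?

The structures come first: `N#C[C:5]1=[CH:8][CH:3]=[CH:1]C1.C[CH:9]=[O:4]>>C[C@H:9]1[C@@H:1]2C[C@@:5](C#N)([CH:8]=[CH:3]2)[O:4]1`. The cyano group sits on C5, one end of the diene, and C1, the other end, carries a hydrogen. C9 is the carbonyl carbon, bearing a hydrogen and the group that varies. C1-C9 forms and C5-O4 forms. C3-C8 rises to a double bond, while C1-C3, C8-C5 and C9-O4 each drop to a single bond. The reacting atoms form a ring of six atoms, and both members take the endo path. The varied group stands directly on an atom that gains a bond.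

The forecaster reasoned that a carbonyl would be a weak partner unless its carbon were made strongly electron-poor. It reasoned that the cyano group would pull density out of the diene, so the aldehyde would have to carry the activation. The methyl group was thought to be a mild donor that would leave its aldehyde sluggish. The forecaster expected the trifluoromethyl group to pull strongly on C9 and to lower the carbonyl acceptor orbital. The forecaster concluded that the trifluoromethyl member would have the lower barrier and put a figure on the gap.

Unless something else is named, an energy here is an electronic energy at ωB97M-V/def2-TZVP on geometries from B3LYP-D3(BJ)/def2-SVP in the gas phase, and a barrier is counted from the separated molecules. The blind forecast that the trifluoromethyl member would have the lower barrier holds: the barrier in electronic energy above the separated molecules at ωB97M-V/def2-TZVP//B3LYP-D3(BJ)/def2-SVP in the gas phase for the trifluoromethyl member, 15.6 kcal/mol, is lower than that for the methyl member, 25.2 kcal/mol. On the size of the gap, the blind forecast of 6.0 kcal/mol for the gap by which the trifluoromethyl member would lie below the other, both barriers taken in electronic energy above the separated molecules at ωB97M-V/def2-TZVP//B3LYP-D3(BJ)/def2-SVP in the gas phase, came out 3.6 kcal/mol too small. In the calculation, the barrier in electronic energy above the separated molecules at ωB97M-V/def2-TZVP//B3LYP-D3(BJ)/def2-SVP in the gas phase of the trifluoromethyl member lies 9.6 kcal/mol below that of the methyl member.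

Now the transition states. By bond order is meant the Wiberg bond order in the IAO basis, by charge the IAO charge, at B3LYP-D3(BJ)/def2-SVP. The transition state is central in both members. The group that was changed stands on C9. The bond to ask about now is C1-C9, with C5-O4 beside it. At the transition state of the methyl member, C1-C9 is further along than C5-O4, and at the transition state of the trifluoromethyl member, C5-O4 is less advanced than C1-C9. On how evenly the two forming bonds change, the synchronicity at the transition state of the methyl member, 0.79, is larger than that at the transition state of the trifluoromethyl member, 0.71. At the atom that carries the group, the charge on C9 at the transition state of the methyl member, 0.16 e, is more positive than that at the transition state of the trifluoromethyl member, 0.10 e. The two members are about the same in the mean share of their change in bond order that the two forming bonds have made, the charge on C1, the charge on C5 and the charge on O4, all at the transition state.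

The step ends at the bridged product, `C[C@@H]1O[C@]2(C#N)C=C[C@H]1C2` for the methyl member and `N#C[C@@]12C=C[C@@H](C1)[C@H](C(F)(F)F)O2` for the trifluoromethyl member. Between the two sides of the step, the reaction energy in electronic energy between the separate, relaxed molecules of the two sides at ωB97M-V/def2-TZVP//B3LYP-D3(BJ)/def2-SVP in the gas phase for the methyl member, -6.0 kcal/mol, is higher than that for the trifluoromethyl member, -13.3 kcal/mol. Finally, the calculation finds that the barrier in electronic energy above the separated molecules at B3LYP-D3(BJ)/def2-SVP in the gas phase for the trifluoromethyl member, 11.6 kcal/mol, is lower than that for the methyl member, 22.3 kcal/mol.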